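`[RhH2+:1]<-1<-2(<-[CH2:4]=[CH:6]2[C@@]2(SC(=O)C=C2O)C)(<-[OH]C)<-[P:5](c2ccccc2)(CC[P:3]1(c1ccccc1)c1ccccc1)c1ccccc1`

On both sides of the step the ring with its sulfur, carbonyl, hydroxyl and methyl group stays intact, as does the hydrogen on Rh1 that is not H1. The step is this: `[RhH2+:1]<-1<-2(<-[CH2:4]=[CH:6]2[C@@]2(SC(=O)C=C2O)C)(<-[OH]C)<-[P:5](c2ccccc2)(CC[P:3]1(c1ccccc1)c1ccccc1)c1ccccc1>>[RhH+:1]<-1([C@@H:6]([CH3:4])[C@@]2(SC(=O)C=C2O)C)(<-[P:5](c2ccccc2)(CC[P:3]1(c1ccccc1)c1ccccc1)c1ccccc1)<-[OH]C`

The step is a hydride shift from a cationic rhodium dihydride to the end carbon of a bound alkene. Rh1 also holds H1 and, side-on, C4 and C6. At the start Rh1 holds bis(diphenylphosphino)ethane and methanol. Both geometries and energies were taken from the neural network potential OrbMol v2. At the start the alkene is already lined up with the bond from Rh1 to H1. The complex is a singly charged cation, treated without a counterion. This is one step of the cycle, from a complex treated as formed. One arrangement of the ligands was computed.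

The forecaster saw a note on the starting form, the drawing and the kind of step, and no number. It took Rh1 for an electron-poor cationic centre in a rigid chelate, with the hydrogen left on the metal making H1 fairly hydridic and loosely held. With the alkene already aligned, H1 needed only a four-centre slip onto C4, which pointed to a small intrinsic barrier. Delivery to the end carbon left the metal on C6, beside a quaternary ring carbon, and the forecaster judged that this crowding against the phenyl groups, along with a weaker metal-carbon bond, raised the saddle somewhat and took away part of the driving force. It then weighed the new carbon-hydrogen and metal-carbon bonds against the lost metal-hydrogen bond and alkene donation, allowed for some recovery from an agostic contact or from the ring sulfur or carbonyl, and settled on a mildly downhill step. It placed the saddle early to central, with Rh1-H1 stretching only modestly as the hydrogen stayed near the metal.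

The calculation gives the following. C4-H1 forms, and Rh1-H1 and Rh1-C4 pass into an agostic contact. Rh1-H1 goes from 1.58 Å in the first minimum to 1.62 Å in the transition state and to 1.86 Å in the second minimum. On Rh1-H1 in the transition state the forecaster named 1.64 Å, which is 0.02 Å too long. At the saddle point Rh1-C4 reads 2.22 Å; it is 2.25 Å in the first minimum and 2.33 Å in the second minimum. In the second minimum C4-H1 measures 1.18 Å. The saddle-point length of C4-H1 is left out, as the method fixes it less well. C6-C4 passes from 1.38 Å through 1.42 Å in the transition structure to 1.50 Å. At the saddle point Rh1-C6 is 2.17 Å, in the second minimum 2.09 Å. Rh1-P5 moves from 2.38 Å in the first minimum to 2.33 Å at the saddle and to 2.24 Å in the second minimum. In the first minimum Rh1-P3 is 2.26 Å, at the saddle point 2.31 Å, in the second minimum 2.36 Å. At the saddle point the angle Rh1-H1-C4 comes to about 90°; it is 71° in the first minimum and 98° in the second minimum. At the end H1 and C4 are held by Rh1 in an agostic contact, which the drawing omits.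

OrbMol v2 imitates ωB97M-V/def2-TZVPD, and a small network trained at this level on like steps corrected the electronic energies. Electronic energies include no zero-point energy, while a hydrogen moves in this step. Numbers mean gas-phase electronic energy, measured from the starting form. The step takes a climb of 3.4 kcal/mol to the saddle point. The path was followed from a single starting conformer. For the barrier the forecast stood at 9.0 kcal/mol, 5.6 kcal/mol too high. The profile also holds a barrier of 5.8 kcal/mol for the way back. Counted from the start, the final form is 2.4 kcal/mol lower. The guess for the end minus the start, -6.0 kcal/mol, was 3.6 kcal/mol too low.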